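`C[S:5][O:8][C@H:3](C)[C:6]#[C:7]c1ccc(C(F)(F)F)cc1`

Bond to make, C7-S5, and bond to break, C3-O8, both in this drawing: `C[S:5][O:8][C@H:3](C)[C:6]#[C:7]c1ccc(C(F)(F)F)cc1>>C[S@@:5](=[O:8])[C:7](c1ccc(C(F)(F)F)cc1)=[C:6]=[CH:3]C`.

The step drawn here, read from left to right, is a [2,3]-sigmatropic rearrangement of a propargylic sulfenate to an allenyl sulfoxide.

Left-hand molecule: the sulfenate. Sulfur S5 carries a methyl group and is joined by a single bond to O8. O8 is bonded to C3, the propargylic carbon, which carries one hydrogen and a methyl group and is drawn as a stereocentre. C3 is attached to C6, and C6 and C7 are the two ends of the alkyne. C7 bears a phenyl ring with a trifluoromethyl group para to the alkyne.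

Right-hand molecule: the allenyl sulfoxide. Its allene runs C7, C6, C3, with C6 in the middle and a double bond to each neighbour. C7 carries the substituted phenyl ring and S5. C3 carries one hydrogen and a methyl group, with no stereo mark drawn. S5 carries its methyl group and a doubly bonded oxygen, O8, and the stereo mark of the drawing stands on S5.

Bond by bond: C7-S5 forms, tying sulfur to the ring-bearing alkyne carbon. C3-O8 breaks. C6-C3 rises to a double bond. O8-S5 rises to a double bond. C7-C6 is a triple bond on the left and a double bond on the right. At the transition state, the reacting atoms S5, O8, C3, C6 and C7 form a ring of five atoms.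

All energies are electronic energies in the gas phase; by reaction energy is meant the difference between the reactant and the product, each at its lowest located minimum; only the level of the energy changes: the geometries are those of B3LYP-D3(BJ)/def2-SVP.

From B3LYP-D3(BJ)/def2-SVP to B3LYP-D3(BJ)/def2-TZVP this step's reaction energy goes from 7.7 kcal/mol to -5.0 kcal/mol: a shift of -12.7 kcal/mol; the two levels give the reaction energy opposite signs.

In this class, with 89 steps counted, the median shift is -11.8 kcal/mol and eight of ten fall between -12.8 kcal/mol and -11.3 kcal/mol; this step, one of those counted, lies inside that span.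

Given a further step of the class, the class's rule gives its reaction energy at B3LYP-D3(BJ)/def2-TZVP as the one at B3LYP-D3(BJ)/def2-SVP less 11.8 kcal/mol; the margin is 1.0 kcal/mol, as far as that span reaches from the median; it is the shift's spread that the margin measures: how near either level comes to the true value is another matter.

On this step: 7.7 kcal/mol less 11.8 kcal/mol gives -4.1 kcal/mol; the calculation at B3LYP-D3(BJ)/def2-TZVP has -5.0 kcal/mol, a gap of 0.9 kcal/mol, inside the margin.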